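`C/[N:7]=[CH:2]/[CH:5]=[C:9](/c1ccc(F)cc1)[CH3:3]>>C[NH:7]/[CH:2]=[CH:5]\[C:9](c1ccc(F)cc1)=[CH2:3]`

`C/[N:7]=[CH:2]/[CH:5]=[C:9](/c1cccc([N+](=O)[O-])c1)[CH3:3]>>C[NH:7]/[CH:2]=[CH:5]\[C:9](c1cccc([N+](=O)[O-])c1)=[CH2:3]`

Taken from left to right as drawn, each of the two reactions is a [1,5] sigmatropic shift of hydrogen from a methyl group, cis to the imine carbon and facing the lone pair of nitrogen, to the nitrogen of a 1-azadiene, giving a dienamine.

The two reactions differ at one place, the aryl group on C9: the 4-fluorophenyl member carries a 4-fluorophenyl ring there, and the 3-nitrophenyl member carries a 3-nitrophenyl ring. On the left-hand side of each reaction stands the azadiene, with N7 doubly bonded to C2, C5 doubly bonded to C9, and C3 as a methyl group on C9 that holds H3. On the right-hand side stands the dienamine, in which N7 holds the former H3 and C3 is a methylene end on C9. For both members, H3-N7 forms and H3-C3 breaks. C3-C9 rises to a double bond, and so does C5-C2, while C9-C5 drops to a single bond, as does C2-N7. On each side, the aryl group sits directly on C9, an atom whose bonds change. The atoms that set the two rings apart stand further off. In the 4-fluorophenyl member, the fluorine is on the ring carbon para to the attachment at C9, three ring bonds from that attachment. In the 3-nitrophenyl member, the nitro group is on a ring carbon meta to the same attachment, two ring bonds from it.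

For both members the reaction energy is taken between the reactant and the product, each at its lowest located minimum, right-hand side less left-hand side; the reaction energies compared are electronic ones, for the gas phase; two reaction energies within 1.0 kcal/mol of each other are too close to call; otherwise the more negative one is named as the lower; the four numbers rest on the structures optimised at B3LYP-D3(BJ)/def2-SVP.

The 4-fluorophenyl member's reaction energy at M06-2X/def2-TZVP amounts to 3.6 kcal/mol, the 3-nitrophenyl member's to 0.8 kcal/mol; the 3-nitrophenyl member's reaction energy is the lower of the two, by 2.8 kcal/mol.

At ωB97M-V/def2-TZVP the reaction energy of the 4-fluorophenyl member is 4.2 kcal/mol and that of the 3-nitrophenyl member 1.7 kcal/mol, so that the 3-nitrophenyl member lies 2.5 kcal/mol lower.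

The 3-nitrophenyl member's reaction energy less the 4-fluorophenyl member's equals the energy of an exchange on paper, in which the 3-nitrophenyl member's reaction runs forwards and the 4-fluorophenyl member's backwards.

As the level changes, the 4-fluorophenyl member's reaction energy shifts by +0.6 kcal/mol, the 3-nitrophenyl member's by +0.9 kcal/mol; the difference between the two changes by 0.3 kcal/mol, from -2.8 kcal/mol to -2.5 kcal/mol.

For 163 counted pairs from 135 reactions of the class, the median sizes are 1.0 kcal/mol for the shift of a reaction energy and 0.3 kcal/mol for the change of a difference; in eight pairs out of ten the change stays at 0.6 kcal/mol or less; a lower member is named at M06-2X/def2-TZVP in 125 pairs; at ωB97M-V/def2-TZVP that member stays lower in 117, gives way in none, and the call is too close in 8; this pair is one of the pairs counted for the class.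

For one more pair from the class, the difference at M06-2X/def2-TZVP is kept as the estimate at ωB97M-V/def2-TZVP, with 0.6 kcal/mol either way covering eight cases out of ten; the ranking is kept in 117 of 125 ranked pairs; for a single reaction energy the median shift is 1.0 kcal/mol: at least twice a difference's 0.3 kcal/mol; what is measured is the change of level, not the error of either level.

This pair: a change of 0.3 kcal/mol in the difference, within the 0.6 kcal/mol that covers eight pairs in ten; the 3-nitrophenyl member stays the lower member, at M06-2X/def2-TZVP and at ωB97M-V/def2-TZVP.

How often such an estimate holds was counted on some computed cases of the class; for further cases it may hold less often.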